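`CC[S:6]C.N#Cc1ccc([C:5](=[O:8])[O:7][OH:3])cc1`

I need S6-O3 and H3-O8 made and O3-H3 and O3-O7 broken, all in this step: `CC[S:6]C.N#Cc1ccc([C:5](=[O:8])[O:7][OH:3])cc1>>CC[S@@:6](C)=[O:3].N#Cc1ccc([C:5]([OH:8])=[O:7])cc1`. The step drawn here, read from left to right, is an oxidation of a sulfide or thiophene at sulfur by a peracid. I read the partners one at a time. In the sulfide, S6 carries an ethyl group and a methyl group, and it holds no oxygen. In the peracid, O3 carries H3 and is bonded to O7. O7 is bonded to C5, and C5 carries O8 through a double bond. C5 also stands on a benzene ring, and that ring carries a cyano group opposite C5. Now the drawn product side. O3 stands on S6 through a double bond. The former H3 stands on O8. C5 still holds both O7 and O8, so the peracid has become a carboxylic acid. C5-O8 drops to a single bond and O7-C5 rises to a double bond. So the oxygen O3 moves from O7 to S6, and the hydrogen H3 moves from O3 to O8. That is my list of changes. I commit to it.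

That is as far as the drawing takes me. The numbers need a common footing. Barriers are counted from the complex of the two partners; unless something else is named they are given in electronic energy, in the gas phase, at B3LYP-D3(BJ)/def2-SVP. Bond orders are Wiberg bond orders in the IAO basis and charges are IAO charges. With that in place I go along the path from the reactant end.

Where does the transition state lie? The transition state lies at 31% of the stretch of the path in which the bonds change. Judged by how far the bond changes have come, the transition state is early. Which bonds are further along there? O3-O7 is further along than H3-O8 at the transition state. At the transition state, O3-H3 is less advanced than S6-O3. How high is the climb to it? The calculation gives a barrier in electronic energy above the complex of the two partners at B3LYP-D3(BJ)/def2-SVP in the gas phase that comes to 12.4 kcal/mol. Right beside it I place a barrier in electronic energy above the complex of the two partners at ωB97M-V/def2-TZVP//B3LYP-D3(BJ)/def2-SVP in the gas phase that comes to 18.4 kcal/mol.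

Do the bonds change together or one after the other? Along the path O3-O7 changes before O3-H3. Along the path O3-H3 lags behind S6-O3. Along the path H3-O8 and O3-H3 change together. The path has a single stage.

I go on along the path. I check O3-O7 and S6-O3 next. At 52% of the stretch of the path in which the bonds change the electronic energy at B3LYP-D3(BJ)/def2-SVP in the gas phase is 9.8 kcal/mol above the complex of the two partners, with S6-O3 at 2.00 Å (bond order 0.63), H3-O8 at 1.70 Å (0.14), O3-H3 at 1.01 Å (0.72), O3-O7 at 1.98 Å (0.32). Then I check H3 on O3-H3 and H3-O8. At 99% of that stretch the energy is -18.3 kcal/mol, with S6-O3 at 1.59 Å (bond order 1.07), H3-O8 at 1.15 Å (0.58), O3-H3 at 1.45 Å (0.27), O3-O7 at 2.35 Å (0.02). The point at 99% of that stretch is not the path's end: its energy stands 26.1 kcal/mol above the minimum at the product end of the path. In the calculation the step has a reaction energy of -44.4 kcal/mol in electronic energy between the minima at the two ends of the path at B3LYP-D3(BJ)/def2-SVP in the gas phase. The def2-SVP basis is too small for the bonds of oxidised sulfur. For steps of this kind the more reliable ωB97M-V/def2-TZVP puts the reaction energy about 10 kcal/mol lower than B3LYP-D3(BJ)/def2-SVP does, which would make it about -54 kcal/mol for this step.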